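`c1ccc([N+:3](=[CH2:9])[O-:8])cc1.FC[C:6]#[CH:7]`

Two new bonds have to be made, C9-C6 and O8-C7, in `c1ccc([N+:3](=[CH2:9])[O-:8])cc1.FC[C:6]#[CH:7]>>FC[C:6]1=[CH:7][O:8][N:3](c2ccccc2)[CH2:9]1`. C9-N3 drops to a single bond. C6-C7 is drawn triple in `[CH:7]#[C:6]CF` and double in `FC[C:6]1=[CH:7][O:8][N:3](c2ccccc2)[CH2:9]1`. In `[CH2:9]=[N+:3]([O-:8])c1ccccc1`, N3 carries a formal positive charge and O8 a formal negative one, and C9 is a methylene end doubly bonded to N3. The alkyne offers the terminal carbon C7 and the inner carbon C6, which bears the fluoromethyl group. The drawn product holds a five-membered ring of C6, C7, O8, N3 and C9, with the phenyl group on N3 and neutral formal charges throughout. The step drawn here, read from left to right, is a 1,3-dipolar cycloaddition of a nitrone to an alkyne.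

How high is the barrier of this step? In which kind of energy is it counted, and from which starting point? The saddle point stays the same structure through all that follows; what changes is the quantity read at it and the place where the count begins. Unless something else is named, barriers are counted from the separated molecules and given in electronic energy, in the gas phase, at ωB97M-V/def2-TZVP//B3LYP-D3(BJ)/def2-SVP. For this step the calculation gives a barrier of 8.5 kcal/mol in electronic energy above the separated molecules at ωB97M-V/def2-TZVP//B3LYP-D3(BJ)/def2-SVP in the gas phase.

Zero-point energy is the vibrational energy that a molecule retains even in its lowest quantum state. With that term in place, the step has a barrier of 9.9 kcal/mol in electronic energy with zero-point energy above the separated molecules at ωB97M-V/def2-TZVP//B3LYP-D3(BJ)/def2-SVP in the gas phase. The next kind is enthalpy, with a barrier of 9.4 kcal/mol in enthalpy above the separated molecules at ωB97M-V/def2-TZVP//B3LYP-D3(BJ)/def2-SVP in the gas phase. Free energy comes next, and its first form is a barrier of 22.4 kcal/mol in free energy (harmonic, 1 atm) above the separated molecules at ωB97M-V/def2-TZVP//B3LYP-D3(BJ)/def2-SVP in the gas phase. The treatment of low modes is the next choice, with a barrier of 23.1 kcal/mol in free energy (low modes after Grimme, 1 atm) above the separated molecules at ωB97M-V/def2-TZVP//B3LYP-D3(BJ)/def2-SVP in the gas phase. The last choice is the standard state, and its change gives a barrier of 20.5 kcal/mol in free energy (harmonic, 1 M) above the separated molecules at ωB97M-V/def2-TZVP//B3LYP-D3(BJ)/def2-SVP in the gas phase and a barrier of 21.2 kcal/mol in free energy (low modes after Grimme, 1 M) above the separated molecules at ωB97M-V/def2-TZVP//B3LYP-D3(BJ)/def2-SVP in the gas phase.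

Where else can the count begin? The two partners also form a complex, the minimum at the reactant end of the path, and from this zero the calculation finds a barrier of 15.0 kcal/mol in electronic energy above the complex of the two partners at ωB97M-V/def2-TZVP//B3LYP-D3(BJ)/def2-SVP in the gas phase. The same zero yields a barrier of 18.4 kcal/mol in free energy (harmonic, 1 M) above the complex of the two partners at ωB97M-V/def2-TZVP//B3LYP-D3(BJ)/def2-SVP in the gas phase. How far apart do the two zeros lie? Counted from the complex of the two partners the barrier in electronic energy at B3LYP-D3(BJ)/def2-SVP in the gas phase is 9.3 kcal/mol higher than counted from the separated molecules. One caution: in a basis of this size each partner borrows the other's basis functions once the two are close, which lowers the complex and the transition state by a few kcal/mol against the separated molecules (basis-set superposition).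

Where does the step lead? The step shows a reaction energy of -45.1 kcal/mol in electronic energy between the minima at the two ends of the path at B3LYP-D3(BJ)/def2-SVP in the gas phase. The path has a reaction energy of -47.5 kcal/mol in electronic energy between the minima at the two ends of the path at ωB97M-V/def2-TZVP//B3LYP-D3(BJ)/def2-SVP in the gas phase.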